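Start with what sits on the reacting atoms. The azide `C=CC[N:8]=[N+:4]=[N-:2]` has an allyl chain on N8, while N2 at the other end of the chain of three nitrogens is bare. The partner `O=[N+]([O-])[C:9]1=[CH:5]CCC1` is a ring of five carbons with one double bond, C5-C9. C9 carries the nitro group and has no hydrogen, C5 carries one hydrogen, and the rest of the ring is three methylene groups.

Which bonds can form? The two outer nitrogens, N8 and N2, can be laid across C5 and C9 in two ways. The path named nitro-bearing carbon at terminal nitrogen is drawn as `C=CC[N:8]=[N+:4]=[N-:2].O=[N+]([O-])[C:9]1=[CH:5]CCC1>>C=CC[N:8]1[N:4]=[N:2][C@@:9]2([N+](=O)[O-])CCC[C@@H:5]12`, and it forms N8-C5 and N2-C9. The path named nitro-bearing carbon at substituted nitrogen is drawn as `C=CC[N:8]=[N+:4]=[N-:2].O=[N+]([O-])[C:9]1=[CH:5]CCC1>>C=CC[N:8]1[N:4]=[N:2][C@H:5]2CCC[C@@:9]12[N+](=O)[O-]`, and it forms N8-C9 and N2-C5. Their products are `C=CC[N:8]1[N:4]=[N:2][C@@:9]2([N+](=O)[O-])CCC[C@@H:5]12` and `C=CC[N:8]1[N:4]=[N:2][C@H:5]2CCC[C@:9]21[N+](=O)[O-]`. Both hold a new ring of five atoms, N8, N4, N2, C9 and C5, fused to the old ring at C5-C9. In both, C5-C9 and N4-N8 drop to single bonds. The two products differ in the nitrogen that ends up on the nitro-bearing carbon.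

What might one foresee from the structures alone? The forecaster reasoned that the nitro group on C9 would polarise the double bond and leave the large coefficient of the empty orbital on C5. The forecaster reasoned that the filled orbital of the azide would have its largest coefficient on N8. The forecaster reasoned that large should meet large and that N8 should therefore pair with C5 and N2 with C9. The forecaster argued that the allyl chain on N8 and the nitro group on C9 would get in each other's way if joined in one new bond. The forecaster expected that the nitro-bearing carbon at terminal nitrogen path would have the lower barrier. The forecaster judged that both lines of argument would point the same way and that they would open a definite gap between the barriers.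

Barriers are counted from the separated molecules; unless something else is named they are given in electronic energy, in the gas phase, at ωB97M-V/def2-TZVP//B3LYP-D3(BJ)/def2-SVP. The blind forecast that the nitro-bearing carbon at terminal nitrogen path would have the lower barrier holds: the barrier in electronic energy above the separated molecules at ωB97M-V/def2-TZVP//B3LYP-D3(BJ)/def2-SVP in the gas phase on the nitro-bearing carbon at substituted nitrogen path, 16.6 kcal/mol, is higher than that on the nitro-bearing carbon at terminal nitrogen path, 13.5 kcal/mol. Concerning the size of the gap, the blind forecast of 3.0 kcal/mol for the gap by which the nitro-bearing carbon at terminal nitrogen path would lie below the other, both barriers taken in electronic energy above the separated molecules at ωB97M-V/def2-TZVP//B3LYP-D3(BJ)/def2-SVP in the gas phase, came out 0.1 kcal/mol too small, which counts as a hit.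

Where does that leave the two paths? The nitro-bearing carbon at terminal nitrogen path is favoured over the nitro-bearing carbon at substituted nitrogen path, of the paths computed, and the barrier in electronic energy above the separated molecules at ωB97M-V/def2-TZVP//B3LYP-D3(BJ)/def2-SVP in the gas phase of the nitro-bearing carbon at substituted nitrogen path lies 3.1 kcal/mol above that of the nitro-bearing carbon at terminal nitrogen path.

What do the two transition states look like? For them, the bond orders are of Wiberg's kind, in the IAO basis and the charges are IAO charges, at B3LYP-D3(BJ)/def2-SVP. The transition state is early in both paths. Beyond that, the two paths are about the same in the mean share of their change in bond order that the two forming bonds have made, the charge on N8 and the synchronicity, all at the transition state.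

What remains to compare is the charge on the atoms that meet. The calculation places a charge of -0.15 e on N2 at the transition state of the nitro-bearing carbon at terminal nitrogen path, a charge of -0.07 e on C5 and a charge of 0.00 e on C9. Across the fork stand a charge of -0.17 e on N2 at the transition state of the nitro-bearing carbon at substituted nitrogen path, a charge of -0.12 e on C5 and a charge of 0.07 e on C9.

And the products, once both rings are closed? The reaction energy in electronic energy between the separate, relaxed molecules of the two sides at ωB97M-V/def2-TZVP//B3LYP-D3(BJ)/def2-SVP in the gas phase on the nitro-bearing carbon at terminal nitrogen path, -34.9 kcal/mol, and that on the nitro-bearing carbon at substituted nitrogen path, -35.8 kcal/mol, are about the same.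

How far does the gap hang on the method? Finally, the barrier in electronic energy above the separated molecules at B3LYP-D3(BJ)/def2-SVP in the gas phase on the nitro-bearing carbon at terminal nitrogen path, 6.4 kcal/mol, is lower than that on the nitro-bearing carbon at substituted nitrogen path, 8.9 kcal/mol.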